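The single change between `C=[N+](C)[N-]C(=O)c1ccccc1` and `C=[N+](C)[N-]C(=O)OC` is the group on the carbonyl carbon: a phenyl group in the first, a methoxy group in the second. Everything else is shared, including the partner, `C#CCF`. With the reacting atoms labelled, the phenyl reaction runs `C[N+:7](=[CH2:6])[N-:9]C(=O)c1ccccc1.FC[C:2]#[CH:5]>>C[N:7]1[CH2:6][CH:5]=[C:2](CF)[N:9]1C(=O)c1ccccc1`, and the methoxy reaction runs `COC(=O)[N-:9][N+:7](C)=[CH2:6].FC[C:2]#[CH:5]>>COC(=O)[N:9]1[N:7](C)[CH2:6][CH:5]=[C:2]1CF`. In both, two bonds form, C6-C5 and N9-C2, and a ring closes through N7. The exchanged group stands on none of these reacting atoms. It is attached to the carbonyl carbon, and that carbon is attached to N9, which gains a bond.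

This position leaves several questions open. What does a group placed here do to the barrier? How far has each new bond come at the transition state? How evenly do the two bonds change, and where does the step end?

Energies are given in electronic energy at ωB97M-V/def2-TZVP//B3LYP-D3(BJ)/def2-SVP in the gas phase and a barrier is counted from the separated molecules, unless something else is named. As to the barrier, from the phenyl member to the methoxy member the barrier in electronic energy above the separated molecules at ωB97M-V/def2-TZVP//B3LYP-D3(BJ)/def2-SVP in the gas phase goes down by 7.4 kcal/mol, from 11.0 kcal/mol to 3.6 kcal/mol.

Next come the two transition states. The bond orders are of Wiberg's kind, in the IAO basis, at B3LYP-D3(BJ)/def2-SVP. The carbonyl carbon stands on N9. The bond to ask about is then N9-C2, and beside it C6-C5, the bond at the methylene end. How far has each come in the two members? The two members are about the same in the mean share of their change in bond order that the two forming bonds have made, the share of its change in bond order that C6-C5 has made and the share of its change in bond order that N9-C2 has made, all at the transition state. Inside one member the two bonds can also be set against each other: at the transition state of the phenyl member, C6-C5 is further along than N9-C2. Where each saddle point lies on its path is the next matter, and the transition state is early in both members. How evenly do the two bonds change? The synchronicity at the transition state of the phenyl member, 0.70, is smaller than that at the transition state of the methoxy member, 0.77.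

Both steps end in a ring product, `CN1CC=C(CF)N1C(=O)c1ccccc1` for the phenyl member and `COC(=O)N1C(CF)=CCN1C` for the methoxy member. At that end of the path, the reaction energy in electronic energy between the separate, relaxed molecules of the two sides at ωB97M-V/def2-TZVP//B3LYP-D3(BJ)/def2-SVP in the gas phase for the methoxy member, -69.7 kcal/mol, is lower than that for the phenyl member, -62.7 kcal/mol. One further comparison of the two barriers stands beside the first: the barrier in electronic energy above the separated molecules at B3LYP-D3(BJ)/def2-SVP in the gas phase for the methoxy member, -1.7 kcal/mol, is lower than that for the phenyl member, 5.6 kcal/mol.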